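The groups on and next to the reacting atoms can be read straight off the drawn reaction, `CC(=O)O[C:7]1=[CH:1][C:4](=O)[C@H:5]1C>>CC(=O)O/[C:7]([CH:1]=[C:4]=O)=[CH:5]/C`. An acetoxy group stands on C7, attached through its ester oxygen. C5 is a stereocentre that carries a methyl group and a hydrogen, and it is joined to both C7 and C4. C4 is the ketone carbon, and C1, which lies between C4 and C7, carries one hydrogen. The reactant is a four-membered carbon ring holding a ketone and one ring double bond. The product is an open chain that ends in a ketene. The ring opens where C4-C5 breaks, which parts the ketone carbon from the methyl-bearing carbon. C1-C7, the ring double bond of the reactant, drops to a single bond. C7-C5 rises to a double bond, and C4-C1 rises to a double bond, which leaves C4 with one double bond to C1 and one to its oxygen. The new C7-C5 double bond is drawn with the acetoxy and methyl groups on opposite sides, and C5 is now an alkene carbon.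

The numbers of 40 reactions of our own computing, each, as drawn, an electrocyclic ring opening of a cyclobutenone to a vinylketene, stand together on a card (a summary in numbers, counted over reactions of one class) of this reaction's class; these reactions all start from a 4-methylcyclobutenone with a group at position 3; the card takes, of each reaction, the path that forms the new stereogenic double bond in the (E) form. All energies here are electronic, at ωB97M-V/def2-TZVP//B3LYP-D3(BJ)/def2-SVP in the gas phase, and a barrier is measured from the minimum at the reactant end of the path. Eight of ten barriers of the card lie between 28.8 kcal/mol and 32.1 kcal/mol; the median is 31.4 kcal/mol. Estimating each member by the median of all the others gives a mean absolute error of 1.0 kcal/mol, and 78% of the members come out within two kcal/mol. Made without this reaction, the estimate is 31.4 kcal/mol. This reaction's barrier from the calculation itself is 29.9 kcal/mol. Held against the range that eight in ten of the card's barriers fill, this barrier lies inside it. Estimate and calculation lie 1.5 kcal/mol apart, the estimate too high; on the mean the card errs by 1.0 kcal/mol, so this miss is the larger. At the saddle point, C4-C5 spans 2.09 Å to 2.14 Å over the card's middle eight tenths, is estimated at 2.11 Å and calculated at 2.12 Å.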